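The reacting atoms of `COc1ccccc1S[C:3]([O:5][CH2:8][CH:4]=[CH2:2])=[S:6]>>COc1ccccc1S[C:3](=[O:5])[S:6][CH2:2][CH:4]=[CH2:8]` gather around C3, a thiocarbonyl carbon of a dithiocarbonate that carries three heteroatoms: the double-bonded sulfur S6, the single-bonded oxygen O5, and a further sulfur that links C3 to a benzene ring. That ring bears a methoxy group ortho to the sulfur. O5 carries an allyl chain, made up of the methylene carbon C8, the methine carbon C4 and the terminal methylene carbon C2, with the carbon-carbon double bond drawn between C4 and C2. In the drawn reactant, S6 and C2 stand at the two ends of an open chain of six atoms, which runs through C3, O5, C8 and C4. As drawn, from left to right, this step is a concerted [3,3] rearrangement of an O-allylic thiono compound to the S-allylic thiolo compound. The bond that breaks is O5-C8, and the bond that forms is S6-C2, which joins the thiocarbonyl sulfur to the terminal carbon of the allyl chain. C3-O5 rises to a double bond and S6-C3 drops to a single bond. Along the chain, C8-C4 rises to a double bond and C4-C2 drops to a single bond. At the saddle point the reacting atoms form a ring of six atoms, a chair. The product, `[CH2:8]=[CH:4][CH2:2][S:6][C:3](=[O:5])Sc1ccccc1OC`, is a dithiocarbonate with a carbonyl group at C3, and S6 now bears the allyl chain through C2, with C8 as its new terminal methylene carbon. Barriers from the reactant at its lowest located minimum, in electronic energy, in the gas phase, on geometries optimised at B3LYP-D3(BJ)/def2-SVP. Between M06-2X/def2-TZVP and ωB97M-V/def2-TZVP this step's barrier moves by -1.3 kcal/mol: from 30.4 kcal/mol to 29.1 kcal/mol. Its class, 201 steps computed alike, has a median of -1.1 kcal/mol for that change, with eight of ten from -1.5 kcal/mol to -0.6 kcal/mol: this step lies inside that span. For a next step computed alike expect the barrier at ωB97M-V/def2-TZVP within 0.5 kcal/mol of its barrier at M06-2X/def2-TZVP plus the class's median: the sum lay that near in eight of ten or more of the steps counted. On this step itself the barrier at M06-2X/def2-TZVP lies 1.3 kcal/mol from the one at ωB97M-V/def2-TZVP; the median added brings it to 29.3 kcal/mol, 0.2 kcal/mol away: within the allowance. This step belongs to the 201 steps counted.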